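`C[CH:4]=[N+:3]=[N-:5].COC(=O)[CH:7]=[C:6](C)C`

You have two bonds to make here, C4-C6 and N5-C7, and you can find both in the reaction as drawn: `C[CH:4]=[N+:3]=[N-:5].COC(=O)[CH:7]=[C:6](C)C>>COC(=O)[C@@H:7]1[N:5]=[N:3][C@@H:4](C)[C:6]1(C)C`. The step drawn here, read from left to right, is a 1,3-dipolar cycloaddition of a diazo compound to an alkene.

What stands on the left? One molecule is diazoethane: C4 carries a methyl group and one hydrogen, and double bonds run from C4 to N3 and from N3 to N5. N3 has the formal plus charge and N5 the formal minus charge. Its partner is an alkene: C6 holds two methyl groups, and C7 holds one hydrogen and a methyl ester group.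

And on the right? You have one molecule with a ring of five atoms: C4 is bonded to N3 and C6, C7 is bonded to C6 and N5, and a double bond links N3 and N5. Which bonds are gone? You lose no bond outright: C4-N3 drops to a single bond, and C6-C7 drops to a single bond. The formal charges on N3 and N5 are gone as well. What do you see at the ring carbons? C4 and C7 are each drawn with a defined configuration.

The geometries come from B3LYP-D3(BJ)/def2-SVP and stay the same at both levels; the energies are electronic, in the gas phase; by reaction energy is meant the difference between the separate, relaxed molecules of the two sides. For this step the calculation gives a reaction energy of -27.5 kcal/mol at B3LYP-D3(BJ)/def2-SVP and of -35.5 kcal/mol at ωB97M-V/def2-TZVP, a shift of -8.0 kcal/mol. For this class (719 counted steps), the same change of level shifts the reaction energy by -5.9 kcal/mol in the median, by -7.4 kcal/mol to -4.4 kcal/mol in eight of ten; this step, one of those counted, lies under that span. With a further step of this class in hand, take 5.9 kcal/mol off its reaction energy at B3LYP-D3(BJ)/def2-SVP to estimate the one at ωB97M-V/def2-TZVP, allowing 1.5 kcal/mol, as far as that span reaches from the median; it is the shift's spread that the margin measures: how near either level comes to the true value is another matter. Worked on this step, -27.5 kcal/mol less 5.9 kcal/mol makes -33.4 kcal/mol; the value computed at ωB97M-V/def2-TZVP is -35.5 kcal/mol; 2.1 kcal/mol apart, outside the margin.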